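In `Br[c:2]1o[cH:7][cH:6][cH:5]1.c1cc(C[CH:4]=[O:3])co1>>Br[C@:2]12O[C@H:7]([CH:6]=[CH:5]1)[C@H:4](Cc1ccoc1)[O:3]2`, the bromine sits on C2, next to the ring oxygen of the bromofuran, and C7, on the other side of that oxygen, carries a hydrogen. The aldehyde carbon C4 carries a hydrogen and a methylene group linked to a second furan ring, and O3 is its carbonyl oxygen.

The step drawn here, read from left to right, is a hetero-Diels-Alder reaction of a diene with a heterodienophile.

As drawn, C7-C4 and C2-O3 form. C4-O3 drops to a single bond, C6-C5 rises to a double bond, and C7-C6 and C5-C2 each drop to a single bond. The reacting atoms close a ring of six atoms at the transition state, which is endo.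

The forecaster judged both partners poorly suited to this step. The bromofuran was thought to be a reluctant diene because the ring would give up its stabilization. The aldehyde was thought to be a weak partner because its carbonyl pi bond should be strong. The forecaster concluded that the climb should be hard. The forecaster reasoned that the two new sigma bonds would roughly offset the lost pi bonds and the lost ring stabilization. It concluded that the adduct should lie slightly below the separated molecules.

How high the saddle point stands needs a convention: unless something else is named, an energy here is an electronic energy at ωB97M-V/def2-TZVP on geometries from B3LYP-D3(BJ)/def2-SVP in the gas phase and a barrier is counted from the separated molecules. The saddle point carries a barrier of 23.3 kcal/mol above the separated molecules, in electronic energy at ωB97M-V/def2-TZVP//B3LYP-D3(BJ)/def2-SVP in the gas phase. The blind forecast of 32.0 kcal/mol for the barrier in electronic energy above the separated molecules at ωB97M-V/def2-TZVP//B3LYP-D3(BJ)/def2-SVP in the gas phase was 8.7 kcal/mol too high.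

Zero-point energy comes first and yields a barrier of 24.9 kcal/mol above the separated molecules, in electronic energy with zero-point energy at ωB97M-V/def2-TZVP//B3LYP-D3(BJ)/def2-SVP in the gas phase. Enthalpy is next, with a barrier of 24.0 kcal/mol above the separated molecules, in enthalpy at ωB97M-V/def2-TZVP//B3LYP-D3(BJ)/def2-SVP in the gas phase. Free energy then brings a barrier of 39.0 kcal/mol above the separated molecules, in free energy (harmonic, 1 atm) at ωB97M-V/def2-TZVP//B3LYP-D3(BJ)/def2-SVP in the gas phase. The treatment of low modes after Grimme gives each vibration an entropy between that of a harmonic oscillator and that of a free rotor, closer to the rotor the softer the vibration, and it leaves zero-point energy and enthalpy harmonic. With that treatment the calculation arrives at a barrier of 39.5 kcal/mol above the separated molecules, in free energy (low modes after Grimme, 1 atm) at ωB97M-V/def2-TZVP//B3LYP-D3(BJ)/def2-SVP in the gas phase. A change of standard state then brings a barrier of 37.6 kcal/mol above the separated molecules, in free energy (low modes after Grimme, 1 M) at ωB97M-V/def2-TZVP//B3LYP-D3(BJ)/def2-SVP in the gas phase.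

The geometries can also be kept while the method varies: with the saddle point and the minima on both sides kept as optimised at B3LYP-D3(BJ)/def2-SVP, the barrier in electronic energy above the separated molecules in the gas phase comes to 21.7 kcal/mol at B3LYP-D3(BJ)/def2-SVP, 20.0 kcal/mol at B3LYP-D3(BJ)/6-31G(d), 21.1 kcal/mol at M06-2X/6-31G(d), 18.1 kcal/mol at PBE0-D3(BJ)/def2-SVP and 23.3 kcal/mol at ωB97M-V/def2-TZVP.

Continuum solvent comes at the end of this survey. The barrier, counted from the separated molecules, moves by 0.1 kcal/mol on the way from the gas phase into the SMD (solvation model based on density) continuum model of acetonitrile, at B3LYP-D3(BJ)/def2-SVP, in electronic energy: the two values count as about the same.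

The step ends with a reaction energy of 3.1 kcal/mol between the minima at the two ends of the path, in electronic energy at ωB97M-V/def2-TZVP//B3LYP-D3(BJ)/def2-SVP in the gas phase. The blind forecast of -3.0 kcal/mol for the reaction energy in electronic energy between the separate, relaxed molecules of the two sides at ωB97M-V/def2-TZVP//B3LYP-D3(BJ)/def2-SVP in the gas phase was 1.8 kcal/mol too low, which counts as a hit.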